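Question: what happens to the bonds in the step `CC(C)C/[N:4]=[C:7](\C)[N-:9][N+:8]#[C:3]C>>CC(C)C[n:4]1[c:3](C)[n:8][n:9][c:7]1C`, and how high is its barrier?

Answer: C3-N4 has to form, and the drawing shows no bond that has to break outright. C7-N4 drops to a single bond and N9-C7 rises to a double bond. C3-N8 drops from a triple bond to a double bond in the drawn ring. The atoms N4, C7, N9, N8 and C3 stand in one open chain, and the new bond joins its two ends. The product holds a five-membered ring. C3 and C7 each carry a methyl group, and N4 carries the isobutyl group. In the reactant, N8 bears the formal plus charge and N9 the formal minus charge.

The step drawn here, read from left to right, is a ring closure of an N-imidoyl nitrile imine to a 4H-1,2,4-triazole.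

For the analysis of the saddle point, the charges are IAO charges and the bond orders are of Wiberg's kind, in the IAO basis, at B3LYP-D3(BJ)/def2-SVP. How long is the new bond there, and how far has it come? The optimised structure has C3-N4 measuring 2.48 Å at the transition state, against C3-N4 measuring 1.38 Å at the product end of the path. The same saddle point carries a C3-N4 bond order of 0.18 at the transition state. In terms of progress, C3-N4 stands at 11% of its change in bond order. What do the bonds around it look like at this point? The calculation finds an N9-C7 bond order of 1.17, a C3-N8 bond order of 2.27 and a C7-N4 bond order of 1.69. Where between the two ends of the path does this structure lie? The transition state is early.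

Does charge move on the two atoms that are joining? On the carbon end, the path runs from C3 with a charge of 0.08 e at the reactant end of the path to C3 with a charge of 0.14 e at the transition state. On the nitrogen end, it runs from N4 with a charge of -0.39 e at the reactant end of the path to N4 with a charge of -0.37 e at the transition state.

Now the energies, where barriers are counted from the reactant at its lowest located minimum; unless something else is named they are given in free energy (low modes after Grimme, 1 atm), in the gas phase, at ωB97X-D/def2-TZVP//B3LYP-D3(BJ)/def2-SVP. How high is the barrier? With the saddle point and the minima on both sides kept as optimised at B3LYP-D3(BJ)/def2-SVP, the barrier in free energy (low modes after Grimme, 1 atm) above the reactant at its lowest located minimum in the gas phase comes to 5.1 kcal/mol at B3LYP-D3(BJ)/def2-SVP, 3.8 kcal/mol at B3LYP-D3(BJ)/6-31G(d), 4.6 kcal/mol at B3LYP-D3(BJ)/def2-TZVP, 5.9 kcal/mol at M06-2X/def2-TZVP and 4.7 kcal/mol at ωB97X-D/def2-TZVP. What does a continuum medium do to this climb? Going from the gas phase to the SMD (solvation model based on density) continuum model of acetonitrile at B3LYP-D3(BJ)/def2-SVP, in electronic energy, moves the barrier, counted from the reactant at its lowest located minimum, by 0.9 kcal/mol, which counts as about the same. Where does the step end? It ends with a reaction energy of -58.8 kcal/mol in free energy (low modes after Grimme, 1 atm) between the separate, relaxed molecules of the two sides at ωB97X-D/def2-TZVP//B3LYP-D3(BJ)/def2-SVP in the gas phase.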